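Student: Starting from `CC(C)(C)[N+:3](=[CH2:4])[O-:6].NC(=O)[CH:1]=[CH2:9]>>CC(C)(C)[N:3]1[CH2:4][C@H:1](C(N)=O)[CH2:9][O:6]1`, how high is the barrier, and what does the transition state look like?

Tutor: The forecaster thought that the amide group on C1 would pull electron density out of the alkene, and that this pull would lower the alkene's empty orbital. Before following that thought further, let us fix what is on the page. As drawn, from left to right, this step is a 1,3-dipolar cycloaddition of a nitrone to an alkene. Partner A is `[CH2:4]=[N+:3]([O-:6])C(C)(C)C`, which bears N3, C4 and O6, and partner B is `[CH2:9]=[CH:1]C(N)=O`, which bears C1 and C9. In the drawing, N3 carries the tert-butyl group and a positive charge, O6 carries a negative charge, and C4 is a methylene end joined to N3 by a double bond. On the other molecule, C1 carries the carbamoyl group and C9 is the methylene end. Two bonds form, C4-C1 and O6-C9, and the product closes a ring of five atoms: N3, C4, C1, C9 and O6. C4-N3 drops to a single bond, and so does C1-C9.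

Now back to the reasoning. The forecaster reasoned that the main interaction would run from the filled orbital of the nitrone to the empty orbital of the alkene. It reasoned that this empty orbital would have its larger lobe on C9, and, mistakenly, that the filled orbital would have its larger lobe on C4; in a nitrone that lobe is on the oxygen. From that mistaken premise, the forecaster concluded that the drawn path would pair two atoms that are not the best orbital match. It reasoned that the oxygen-carbon contact would carry the larger share of the bonding. The forecaster expected O6-C9 to be shorter than C4-C1 at the transition state, because C1 would be the more encumbered and, on the same premise, the orbitally poorer partner for C4. Both distances should stay short of a finished bond and inside van der Waals contact. The forecaster concluded that the transition state would sit in the central region of the path. The barrier was expected to reflect the supposedly less favoured pairing of atoms, and the tert-butyl group was expected to add to it.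

With that laid out, we can go to the optimised structure. It has C4-C1 at 2.16 Å at the transition state. The forecast of 2.28 Å for C4-C1 is 0.12 Å longer than the calculated value and counts as a hit. At the oxygen end it has O6-C9 at 2.00 Å. The forecast of 2.08 Å for O6-C9 is 0.08 Å longer than the calculated value and counts as a hit. In the finished ring the two new bonds come to C4-C1 at 1.54 Å at the product end of the path and O6-C9 at 1.42 Å.

The motion across the top of the path shows up as a single imaginary frequency of 393i cm-1. Of the stretching of the two forming bonds in the imaginary mode, C4-C1 makes up 60%; of the stretching of the two forming bonds in the imaginary mode, O6-C9 makes up 40%.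

Next, how far have the bonds come? The charges are IAO charges and the bond orders are of Wiberg's kind, in the IAO basis, at B3LYP-D3(BJ)/def2-SVP. The saddle point shows a bond order of 0.40 for C4-C1 at the transition state and a bond order of 0.43 for O6-C9. C4-C1 has covered 40% of the way to its product bond order, and O6-C9 has covered 44% of the way to its product bond order. On average the two forming bonds stand at 42% of their change in bond order. The blind forecast that the transition state would be central holds: the saddle point is central. O6-C9 and C4-C1 are about equally far along at the transition state. Along the path O6-C9 and C4-C1 change together, and along the path the bonds change in one stage. The existing bonds of the two partners show a bond order of 1.39 for C4-N3 at the transition state, a bond order of 1.43 for C1-C9 and a bond order of 1.19 for N3-O6.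

The charges tell us where the electrons sit along the way. The nitrone carbon has -0.23 e on C4 at the reactant end of the path, then -0.17 e on C4 at the transition state. The oxygen has -0.52 e on O6 at the reactant end of the path, then -0.42 e on O6 at the transition state. On the other partner there is -0.17 e on C1 at the reactant end of the path, then -0.24 e on C1 at the transition state. Its methylene end has -0.27 e on C9 at the reactant end of the path, then -0.19 e on C9 at the transition state.

Turning to the frontier orbitals, partner A has the HOMO of partner A at -6.0 eV at B3LYP-D3(BJ)/def2-SVP and the LUMO of partner A at -0.6 eV at B3LYP-D3(BJ)/def2-SVP. Partner B has the HOMO of partner B at -6.9 eV at B3LYP-D3(BJ)/def2-SVP and the LUMO of partner B at -1.2 eV at B3LYP-D3(BJ)/def2-SVP. The gap from the HOMO of partner A to the LUMO of partner B at B3LYP-D3(BJ)/def2-SVP, 4.9 eV, is smaller than the gap from the HOMO of partner B to the LUMO of partner A at B3LYP-D3(BJ)/def2-SVP, 6.3 eV.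

That leaves your first question, the energy. Here the level is ωB97M-V/def2-TZVP//B3LYP-D3(BJ)/def2-SVP in the gas phase, energies are told in enthalpy and a barrier is measured from the complex of the two partners, save where something else is named. The transition state computed for this step is the exo one. The step as a whole comes to a reaction energy of -24.5 kcal/mol in enthalpy between the minima at the two ends of the path at ωB97M-V/def2-TZVP//B3LYP-D3(BJ)/def2-SVP in the gas phase. Keeping the structures of the saddle point and of the minima on both sides as B3LYP-D3(BJ)/def2-SVP gave them, the barrier in enthalpy above the complex of the two partners in the gas phase is 17.4 kcal/mol at B3LYP-D3(BJ)/def2-SVP, 20.6 kcal/mol at B3LYP/6-31G(d), 16.6 kcal/mol at B3LYP-D3(BJ)/6-31G(d), 18.8 kcal/mol at ωB97X-D/6-311+G(d,p) and 18.1 kcal/mol at ωB97M-V/def2-TZVP. The blind forecast of 14.0 kcal/mol for the barrier in enthalpy above the complex of the two partners at ωB97M-V/def2-TZVP//B3LYP-D3(BJ)/def2-SVP in the gas phase lies 4.1 kcal/mol under the calculated value.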